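In `CN(C)C(=O)[C:2]1=[CH:8][C@@H:4]2[CH:3]=[CH:1][C@H:9]1[C:5](=O)[O:6]2>>O=[C:5]=[O:6].CN(C)C(=O)[c:2]1[cH:9][cH:1][cH:3][cH:4][cH:8]1`, the bonds to be broken are C9-C5 and C4-O6. As drawn, from left to right, this step is a retro-Diels-Alder loss of carbon dioxide from the bicyclic adduct of a 2-pyrone and an alkyne. The reactant is a bicycle with C4 and C9 as its bridgeheads, and three two-atom bridges link them: C8 and C2, C3 and C1, O6 and C5. The bridge through O6 and C5 is a lactone: C5 carries a carbonyl oxygen and is bonded to C9, while O6 is the ring oxygen on C4. C2-C8 and C1-C3 are the two carbon-carbon double bonds of the bicycle. Each bridgehead carries one hydrogen and is a stereocentre; C4 is bonded to O6, C3 and C8, and C9 to C5, C1 and C2. C2 bears the dimethylamide group through its carbonyl carbon, whereas C8, C1 and C3 each bear one hydrogen. No pair of atoms is bonded on the product side that was unbonded in the reactant. One product is carbon dioxide, made up of C5, O6 and the carbonyl oxygen, and in it O6-C5 rises to a double bond. The other product is the dimethylamide of benzoic acid, whose benzene ring runs through C2, C9, C1, C3, C4 and C8, with the amide group on C2.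
Only the level of the energy changes: the geometries are those of B3LYP-D3(BJ)/def2-SVP; by reaction energy is meant the difference between the separate, relaxed molecules of the two sides; the energies are electronic, in the gas phase. For this step the calculation gives a reaction energy of -47.5 kcal/mol at B3LYP-D3(BJ)/def2-SVP and of -44.0 kcal/mol at ωB97M-V/def2-TZVP: the reaction energy shifts by +3.5 kcal/mol. In this class, with 367 steps counted, the shift has its median at +3.6 kcal/mol; +3.0 kcal/mol to +4.4 kcal/mol holds eight of ten; among those counted, this step lies inside that span. As to a further step of the class, add 3.6 kcal/mol to its reaction energy at B3LYP-D3(BJ)/def2-SVP to estimate the one at ωB97M-V/def2-TZVP, with a margin of 0.8 kcal/mol (how far the span above reaches from its median); it is the shift's spread that the margin measures: how near either level comes to the true value is another matter. For this step the rule yields -47.5 kcal/mol plus 3.6 kcal/mol, that is -43.9 kcal/mol; at ωB97M-V/def2-TZVP the calculation gives -44.0 kcal/mol, a gap of 0.1 kcal/mol, inside the margin.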